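Let us start with what stands on the board. The molecule is `Cl[C:4]([CH2:3][CH2:1][CH:8]=[CH2:9])=[CH2:5]`, a chain of six carbons with a double bond at each end. The chlorine sits on C4, which is joined to the methylene end C5 by a double bond and to the methylene C3 by a single bond. C3 is linked to C1, C1 to C8, and C8 carries the other terminal methylene, C9. Nothing but hydrogen stands on the other five reacting carbons.

Now we draw the arrows. C9-C5 forms and C1-C3 breaks. C8-C1 rises to a double bond and C3-C4 rises to a double bond. C9-C8 drops to a single bond and C4-C5 drops to a single bond. The six reacting atoms form a ring at the transition state, and the calculation finds it as a boat. The product is `Cl[C:4](=[CH2:3])[CH2:5][CH2:9][CH:8]=[CH2:1]`. We read it off atom by atom: the chlorine is still on C4, again on the inner carbon of a terminal double bond, again two methylenes away from a vinyl group.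

What would one expect without a computer? The forecaster reasoned that reactant and product are the same molecule, so the reaction energy should vanish. For the climb, the forecaster reasoned that the shape of the six-membered ring governs it. It reasoned that a boat should cost extra over a chair, since the two allyl units would lie eclipsed with an antibonding contact between their central carbons. The forecaster thought the chlorine on C4 might support the character developing at the central carbons through its lone pairs, but that its inductive pull should offset this, so that only a small net lowering was expected.

Before we write any energy we fix the convention: barriers are counted from the reactant at its lowest located minimum; unless something else is named they are given in electronic energy, in the gas phase, at ωB97M-V/def2-TZVP//B3LYP-D3(BJ)/def2-SVP. For the energy balance of the two sides, the blind forecast of 0.0 kcal/mol for the reaction energy in electronic energy between the separate, relaxed molecules of the two sides at ωB97M-V/def2-TZVP//B3LYP-D3(BJ)/def2-SVP in the gas phase came out exactly right, which counts as a hit. For the climb the calculation gives a 44.0 kcal/mol barrier in electronic energy above the reactant at its lowest located minimum at ωB97M-V/def2-TZVP//B3LYP-D3(BJ)/def2-SVP in the gas phase. On the height, the blind forecast of 41.0 kcal/mol for the barrier in electronic energy above the reactant at its lowest located minimum at ωB97M-V/def2-TZVP//B3LYP-D3(BJ)/def2-SVP in the gas phase came out 3.0 kcal/mol too low.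

From where do we count? Counting from the other starting point, the calculation gives a 43.9 kcal/mol barrier in electronic energy above the minimum at the reactant end of the path at ωB97M-V/def2-TZVP//B3LYP-D3(BJ)/def2-SVP in the gas phase.

Next we keep the saddle point fixed and change the level: on this one geometry the barrier in electronic energy above the reactant at its lowest located minimum in the gas phase comes to 38.2 kcal/mol at B3LYP-D3(BJ)/def2-SVP, 40.5 kcal/mol at B3LYP/6-31G(d), 40.4 kcal/mol at PBE0-D3(BJ)/def2-SVP, 39.3 kcal/mol at PBE0-D3(BJ)/def2-TZVP and 44.0 kcal/mol at ωB97M-V/def2-TZVP. Against the level of the geometry itself, going from B3LYP-D3(BJ)/def2-SVP to B3LYP/6-31G(d)//B3LYP-D3(BJ)/def2-SVP, in electronic energy in the gas phase, raises the barrier by 2.3 kcal/mol. With the other functional, going from B3LYP-D3(BJ)/def2-SVP to PBE0-D3(BJ)/def2-SVP//B3LYP-D3(BJ)/def2-SVP, in electronic energy in the gas phase, raises the barrier by 2.2 kcal/mol, and going from B3LYP-D3(BJ)/def2-SVP to PBE0-D3(BJ)/def2-TZVP//B3LYP-D3(BJ)/def2-SVP, in electronic energy in the gas phase, raises the barrier by 1.1 kcal/mol.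

The medium comes at the end of our list. For toluene, going from the gas phase to a conductor-like polarizable continuum model of toluene at B3LYP-D3(BJ)/def2-SVP, in electronic energy, moves the barrier by 0.3 kcal/mol, which counts as about the same, and going from the gas phase to the SMD (solvation model based on density) continuum model of toluene at B3LYP-D3(BJ)/def2-SVP, in electronic energy, moves the barrier by 0.2 kcal/mol, which counts as about the same. For acetonitrile, going from the gas phase to a conductor-like polarizable continuum model of acetonitrile at B3LYP-D3(BJ)/def2-SVP, in electronic energy, moves the barrier by 0.6 kcal/mol, which counts as about the same, and going from the gas phase to the SMD (solvation model based on density) continuum model of acetonitrile at B3LYP-D3(BJ)/def2-SVP, in electronic energy, moves the barrier by 0.7 kcal/mol, which counts as about the same.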